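Let us put `C[c:1]1[n:5][n:4][n:3][n:2]1O` on the board and start where the forecaster started. On seeing the five-membered ring, the forecaster thought of a cycloaddition run backwards. The ring would split into `C[C:1]#[N:5]` and `[N-:4]=[N+:3]=[N:2]O`. As drawn, C1 carries the methyl group and N2 carries the hydroxy group. N2-C1 breaks and N4-N5 breaks, and the chain of N2, N3 and N4 leaves with the hydroxy group at its N2 end.

How high did the forecaster expect the hill to be? The forecaster reasoned that a stabilised ring is given up and that the two ring bonds are reasonably strong. It reasoned that the reward from the new multiple bonds should come only once the ring bonds have stretched. The forecaster argued that the hydroxy group pulls density from N2 and should weaken the bond from N2 to the ring carbon. The methyl group was thought to help the developing nitrile carbon a little. The forecaster weighed the loss of the ring's stability against that relief and guessed its barrier from the balance.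

For the geometry, the forecaster expected the weakened N2-C1 to be the more stretched of the two at the saddle point, and it expected N4-N5 to be somewhat less stretched. As for the look of the saddle point, the forecaster pictured both ring bonds as roughly midway through breaking, with the new multiple bonds expected to be only partly there, and it concluded that the transition state should be central.

Now we go to the calculation, geometry before energy. We begin in the intact ring, where the optimised structure has N2-C1 at 1.35 Å at the reactant end of the path and N4-N5 at 1.35 Å. At the saddle point, where the reacting atoms form a ring of five atoms, we find N2-C1 at 1.95 Å at the transition state. On this distance, the forecast of 2.10 Å for N2-C1 is 0.15 Å longer than the calculated value and counts as a hit. Across the ring, the same structure shows N4-N5 at 2.11 Å. The forecast of 1.95 Å for N4-N5 is 0.16 Å shorter than the calculated value. The guess that N2-C1 would be the more stretched of the two does not hold: N4-N5 is the longer at the saddle point.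

The vibration that carries the system over the top comes out with a single imaginary frequency of 422i cm-1. Within that motion, N2-C1 makes up 66% of the stretching of the two breaking bonds in the imaginary mode.

Lengths are one ruler, and we want a second. A word on definitions for it: bond orders are Wiberg bond orders in the IAO basis and charges are IAO charges. By that ruler, N2-C1 has made 70% of its change in bond order at the transition state, and N4-N5 has made 74% of its change in bond order. The bonds that stay in the fragments show a C1-N5 bond order of 2.47 and an N3-N4 bond order of 2.17. We also note that on average the two breaking bonds stand at 72% of their change in bond order. Turning to where the saddle point sits along the path: the blind forecast that the transition state would be central does not hold: the transition state is late.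

That leaves the energy, and we fix the convention for it: what follows is electronic energy at B3LYP-D3(BJ)/def2-SVP in the gas phase wherever nothing else is named, with each barrier counted from the minimum at the reactant end of the path. Between the ring and the two fragments the calculation finds a reaction energy of 26.0 kcal/mol in electronic energy between the minima at the two ends of the path at B3LYP-D3(BJ)/def2-SVP in the gas phase. The climb to the saddle point comes out as a barrier of 48.5 kcal/mol in electronic energy above the minimum at the reactant end of the path at B3LYP-D3(BJ)/def2-SVP in the gas phase. For the height of the hill, the blind forecast of 38.0 kcal/mol for the barrier in electronic energy above the minimum at the reactant end of the path at B3LYP-D3(BJ)/def2-SVP in the gas phase lies 10.5 kcal/mol under the calculated value.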